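`C[NH:3][CH2:5][O:4][N:7]=[O:2]`

Five atoms make up the ring in which the bonds change at the saddle point: N3, H3, N7, O4 and C5. The reactant `C[NH:3][CH2:5][O:4][N:7]=[O:2]` carries a hydrogen, H3, on the amine nitrogen N3, and N3 is joined through the methylene carbon C5 to O4, the oxygen that holds the nitroso nitrogen N7. The products are `C[N:3]=[CH2:5]` and `[NH+:7](=[O:2])[O-:4]`. Reading one side against the other, N3-H3 breaks and C5-O4 breaks, N7-H3 forms, and C5-N3 rises to a double bond. One molecule thus becomes two, and H3 ends on the nitrogen of the departing fragment.

The structures say which bonds change; they give no energy. How high is the saddle point above the reactant minimum, and how much does that number move when the level is changed while the geometries are kept? A convention has to come before any answer: the level is B3LYP-D3(BJ)/def2-SVP in the gas phase and the energies are given in electronic energy, unless something else is named; a barrier is counted from the minimum at the reactant end of the path. The saddle point and the minima on both sides of it were optimised at that level, and every other level enters as a single point on those same geometries.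

For the climb at the level of the geometries, the calculation gives a 28.0 kcal/mol barrier in electronic energy above the minimum at the reactant end of the path at B3LYP-D3(BJ)/def2-SVP in the gas phase. For the distance between the two ends of the path it gives a reaction energy in electronic energy between the minima at the two ends of the path at B3LYP-D3(BJ)/def2-SVP in the gas phase that comes to 10.7 kcal/mol.

What does the dispersion term contribute here? With that term left out, the calculation gives a 28.6 kcal/mol barrier in electronic energy above the minimum at the reactant end of the path at B3LYP/def2-SVP//B3LYP-D3(BJ)/def2-SVP in the gas phase. As for the difference, at B3LYP-D3(BJ)/def2-SVP, in electronic energy, the D3(BJ) dispersion term moves the barrier, counted from the minimum at the reactant end of the path, by 0.6 kcal/mol, which counts as about the same.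

Next come the two levels of the other basis set. The calculation yields a 35.0 kcal/mol barrier in electronic energy above the minimum at the reactant end of the path at M06-2X/def2-TZVP//B3LYP-D3(BJ)/def2-SVP in the gas phase, beside a reaction energy in electronic energy between the minima at the two ends of the path at M06-2X/def2-TZVP//B3LYP-D3(BJ)/def2-SVP in the gas phase that comes to 16.1 kcal/mol. Set against the starting value, in electronic energy in the gas phase, the change from B3LYP-D3(BJ)/def2-SVP to M06-2X/def2-TZVP//B3LYP-D3(BJ)/def2-SVP raises the barrier, counted from the minimum at the reactant end of the path, by 7.0 kcal/mol.

The remaining level gives a 34.1 kcal/mol barrier in electronic energy above the minimum at the reactant end of the path at ωB97M-V/def2-TZVP//B3LYP-D3(BJ)/def2-SVP in the gas phase, with a reaction energy in electronic energy between the minima at the two ends of the path at ωB97M-V/def2-TZVP//B3LYP-D3(BJ)/def2-SVP in the gas phase that comes to 15.4 kcal/mol. For this last comparison, in electronic energy in the gas phase, the change from B3LYP-D3(BJ)/def2-SVP to ωB97M-V/def2-TZVP//B3LYP-D3(BJ)/def2-SVP raises the barrier, counted from the minimum at the reactant end of the path, by 6.0 kcal/mol.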